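In the four-membered ring of `C1C[C:9](=[CH2:8])[C:2]1=[CH2:4]`, the neighbouring atoms C2 and C9 each carry an exocyclic methylene group: C4 is bonded to C2, and C8 is bonded to C9. The other two ring atoms are unsubstituted methylene carbons. The two carbon-carbon double bonds are joined through the single bond C2-C9, which gives a diene. In `c1cc(C[CH:3]=[O:5])ccn1`, C3 and O5 form an aldehyde group. C3 bears one hydrogen and a methylene linker, and that linker joins a pyridine ring at the position across from the ring nitrogen.

Drawn in full, the reaction is `C1C[C:9](=[CH2:8])[C:2]1=[CH2:4].c1cc(C[CH:3]=[O:5])ccn1>>c1cc(C[C@H:3]2[CH2:4][C:2]3=[C:9](CC3)[CH2:8][O:5]2)ccn1`. Two bonds form: C4-C3 and C8-O5. A six-membered ring closes, made of C3, C4, C2, C9, C8 and O5, and the arm with the pyridine ring stays on C3. In the same step C2-C9 rises to a double bond, C4-C2 drops to a single bond, C9-C8 drops to a single bond and C3-O5 drops to a single bond. The four-membered ring remains in the drawn product.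

The fork here lies in the name of the path and in nothing on the list of bonds. At the transition state the reacting atoms form a ring of six atoms on both paths, one named endo and the other exo.

From the structures one would look to the arm on C3 for any difference between the two. The forecaster reasoned that the aldehyde carbon carried no unsaturated group of its own to engage the diene. It reasoned that the methylene linker insulated the pyridine ring. The forecaster pictured the arm pressed close to the diene on the endo path and free on the exo path. It thought that contact between the pyridine ring and the diene might soften that penalty but would not reverse it. The forecaster expected that the exo path would have the lower barrier.

For the energies, the level is ωB97M-V/def2-TZVP//B3LYP-D3(BJ)/def2-SVP in the gas phase, the energies are given in electronic energy and a barrier is counted from the separated molecules, unless something else is named. The blind forecast that the exo path would have the lower barrier does not hold: the barrier in electronic energy above the separated molecules at ωB97M-V/def2-TZVP//B3LYP-D3(BJ)/def2-SVP in the gas phase on the exo path, 23.6 kcal/mol, and that on the endo path, 24.4 kcal/mol, are about the same.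

The gap between these two barriers is the next question, and the barrier in electronic energy above the separated molecules at ωB97M-V/def2-TZVP//B3LYP-D3(BJ)/def2-SVP in the gas phase of the endo path and that of the exo path lie 0.8 kcal/mol apart, which counts as about the same. The exo path and the endo path lie too close to name a winner.

Both paths arrive at the same drawn product side. At that end of the two paths, the reaction energy in electronic energy between the separate, relaxed molecules of the two sides at ωB97M-V/def2-TZVP//B3LYP-D3(BJ)/def2-SVP in the gas phase on the exo path, -25.6 kcal/mol, and that on the endo path, -25.4 kcal/mol, are about the same.

The transition states come next, and with them the progress of the two new bonds. For this comparison, by bond order is meant the Wiberg bond order in the IAO basis, at B3LYP-D3(BJ)/def2-SVP. The two paths are about the same in the C4-C3 distance, the C8-O5 distance, the share of its change in bond order that C4-C3 has made and the share of its change in bond order that C8-O5 has made, all at the transition state. Placed on the path, the transition state is central in both paths. For the two new bonds on the endo path, the calculation also gives a sequence, and C4-C3 is further along than C8-O5 at the endo transition state.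

One further pair of barriers remains, from the method that supplied the geometries. In the calculation, the barrier in electronic energy above the separated molecules at B3LYP-D3(BJ)/def2-SVP in the gas phase on the exo path, 17.8 kcal/mol, and that on the endo path, 18.4 kcal/mol, are about the same.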